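`CC/[N:3]=[CH:8]/[CH:5]=[CH:2]\[O:7][Si:4](C)(C)C`

N3-Si4 has to be made and O7-Si4 has to be broken in `CC/[N:3]=[CH:8]/[CH:5]=[CH:2]\[O:7][Si:4](C)(C)C>>CC[N:3](/[CH:8]=[CH:5]\[CH:2]=[O:7])[Si:4](C)(C)C`. As drawn, from left to right, this step is a 1,5-shift of a silyl group from oxygen to nitrogen. The reactant is an open chain of five atoms, N3, C8, C5, C2 and O7, with the silicon at the O7 end. N3 is an imine nitrogen: it carries an ethyl group and is double-bonded to C8. C8 bears one hydrogen and is singly bonded to C5. C5 and C2, each with one hydrogen, share a carbon-carbon double bond, drawn with C8 and O7 cis across it. O7 is a silyl ether oxygen, and Si4 carries three methyl groups. With Si4 moved over, N3-C8 drops to a single bond, C8-C5 rises to a double bond, C5-C2 drops to a single bond and C2-O7 rises to a double bond. The product is an aldehyde at C2, with O7 now free of silicon. N3 is now an amine nitrogen bearing the ethyl group, Si4 and C8, and the new C8-C5 double bond is drawn with N3 and C2 cis across it. The geometries come from B3LYP-D3(BJ)/def2-SVP; the barriers, electronic energies in the gas phase, count from the reactant at its lowest located minimum. From B3LYP/def2-SVP to B3LYP-D3(BJ)/def2-SVP this step's barrier goes from 16.3 kcal/mol to 9.4 kcal/mol: by -6.9 kcal/mol. In its class, 64 steps computed alike, the same change comes to -1.5 kcal/mol in the median and to between -4.2 kcal/mol and -0.7 kcal/mol in eight of ten: this step lies under the lower end of that span. The class moves by -1.5 kcal/mol in the median, by less than its allowance; on a single step the median may help or not; for a next step of this class computed alike, add the class's median to its barrier at B3LYP/def2-SVP and allow 2.7 kcal/mol either way for the barrier at B3LYP-D3(BJ)/def2-SVP: the sum lay that near in eight of ten or more of the steps counted. If nothing is added, this step's barrier at B3LYP/def2-SVP is 6.9 kcal/mol off the one at B3LYP-D3(BJ)/def2-SVP; the class's median added gives a sum of 14.8 kcal/mol, 5.4 kcal/mol away: outside the allowance. This step is one of the 64 steps counted.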